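What could the forecaster see, and what was hidden from it? It had the two drawn molecules, the drawn product, the list of bonds that change, and the question. It had no geometry, no energy and no bond order. The structures themselves are `C[C:5]#[N:7]` and `C=[CH:1][N:6](C)C`, and they end as `C=[CH:1]/[N:7]=[C:5](/C)[N:6](C)C`; partner A is `C[C:5]#[N:7]`, which bears C5 and N7, and partner B is `C=[CH:1][N:6](C)C`, which bears C1 and N6. Reading the drawings, N6-C5 forms, C1-N7 forms, and N6-C1 breaks. The reacting atoms make a ring of four atoms at the transition state.

The forecaster reasoned that a ring of this size would force poor orbital overlap. It reasoned that laying a single bond across a triple bond should be costly, even with a good nucleophile attacking. The forecaster thought that the two methyl groups on N6 would help the attack on C5, and that the methyl group on C5 would discourage it slightly. It argued that the vinyl pi system could lend some density to the partial bonds at C1, but that this would bring no allylic relief. The forecaster assumed that breaking N6-C1 would also cost the conjugation of the nitrogen lone pair with the alkene, and that the compensating gain in the amidine would arrive only near the end. From all this a high barrier was expected. The transition state was pictured as central by the forecaster, and the forecaster pictured N6-C1 noticeably stretched and C1-N7 still long.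

What has to be known before anything else? The geometry of the saddle point, bond by bond. N6-C1 is the bond that has to go. The optimised path has N6-C1 measuring 1.38 Å at the reactant end of the path, and then N6-C1 measuring 1.65 Å at the transition state. For this distance, the forecast of 1.95 Å for N6-C1 was 0.30 Å too long. Where does the vinyl carbon stand with respect to its new nitrogen? The saddle point shows C1-N7 measuring 1.87 Å, against C1-N7 measuring 1.38 Å at the product end of the path. The blind forecast of 2.05 Å for C1-N7 at the transition state was 0.18 Å too long. The remaining contact of the ring is N6-C5, and N6-C5 at the transition state, 1.52 Å, is shorter than C1-N7, 1.87 Å.

Lengths alone do not say how far a bond has changed, so a second yardstick is needed: the charges are IAO charges and the bond orders are of Wiberg's kind, in the IAO basis, at B3LYP-D3(BJ)/def2-SVP. By that yardstick N6-C5 has covered 70% of the way to its product bond order at the transition state, while C1-N7 has covered 44% of the way to its product bond order. For the breaking bond, N6-C1 has covered 39% of the way to its product bond order. How do these balance out? In the calculation, on average the three forming and breaking bonds stand at 51% of their change in bond order. As to where on the path the saddle point lies, the blind forecast that the transition state would be central holds: the transition state is central.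

Does charge move between the molecules? The analysis says that partner B has given up 0.19 e of charge at the transition state.

Now the height, and a convention must be fixed before any energy is quoted: barriers are counted from the complex of the two partners; unless something else is named they are given in electronic energy, in the gas phase, at ωB97M-V/def2-TZVP//B3LYP-D3(BJ)/def2-SVP. What does it cost to bend each molecule into shape? Here the electronic distortion energy of partner B at B3LYP-D3(BJ)/def2-SVP in the gas phase, 37.3 kcal/mol, is larger than that of partner A, 24.7 kcal/mol. The bent molecules give nothing back on balance: there is a slightly repulsive electronic interaction energy of 0.9 kcal/mol between the two distorted partners at the transition state at B3LYP-D3(BJ)/def2-SVP in the gas phase. How do the end points compare? The path comes with a reaction energy of 2.3 kcal/mol in electronic energy between the minima at the two ends of the path at ωB97M-V/def2-TZVP//B3LYP-D3(BJ)/def2-SVP in the gas phase. And the climb itself? The calculation finds a barrier of 69.4 kcal/mol in electronic energy above the complex of the two partners at ωB97M-V/def2-TZVP//B3LYP-D3(BJ)/def2-SVP in the gas phase. Set against that number, the blind forecast of 45.0 kcal/mol for the barrier in electronic energy above the complex of the two partners at ωB97M-V/def2-TZVP//B3LYP-D3(BJ)/def2-SVP in the gas phase was 24.4 kcal/mol too low.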